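What barrier does the step `C/[N:1]=[N+:9](\C)[N-:8]C.FC[C:7]#[CH:5]>>C[N:1]1[N:9](C)[N:8](C)[C:7](CF)=[CH:5]1` have, how long are its two forming bonds at the transition state, and where on the path does that transition state lie? The forecaster who answered this blind could see the structures, the bonds that change, the level and the medium; it could see no number of the calculation.

As drawn, from left to right, this step is a 1,3-dipolar cycloaddition of an azimine to an alkyne. Partner A is `C/[N:1]=[N+:9](\C)[N-:8]C`, which bears N1, N8 and N9, and partner B is `[CH:5]#[C:7]CF`, which bears C5 and C7. Read off the drawing, partner A is a chain of three nitrogens, N1, N9 and N8, and each of them bears a methyl group. N1 is double-bonded to N9, which carries a formal positive charge, and N8 carries a formal negative charge. Partner B has a triple bond between C5 and C7; C5 bears a hydrogen and C7 bears the fluoromethyl group. Two bonds form, N1-C5 and N8-C7, and N1-N9 drops to a single bond. The drawn product holds a five-membered ring of three nitrogens and two carbons, with a double bond between C5 and C7.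

From these structures the forecaster reasoned that partner A would have a high-lying filled orbital. It expected the main interaction to be donation from that orbital into the empty orbital of the alkyne. The forecaster thought the fluoromethyl group would lower that empty orbital by induction, and it judged that this help would be limited because the group does not conjugate. The forecaster argued that an alkyne should be a poorer partner than an alkene, because its in-plane orbital is more tightly held. It expected the methyl groups on nitrogen to add some further cost. The forecaster weighed these points, and it guessed a barrier above the complex of the two partners.

For the two lengths, N8 would have to reach the substituted carbon C7, and N1 would reach the terminal carbon C5. The forecaster reasoned that the group on C7 and the polarization of the alkyne should leave N1-C5 somewhat more advanced than N8-C7. It guessed a separate length for each of the two bonds, with the shorter one to C5. The forecaster argued that forming two new bonds from a pi bond and a dipole should release a great deal of energy, and it concluded that the transition state would be early.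

Now the path as computed. The path has a single stage, and its saddle point has a single imaginary frequency of 331i cm-1.

Next come the frontier orbitals of the two partners. Partner A has the HOMO of partner A at -5.3 eV at B3LYP-D3(BJ)/def2-SVP and the LUMO of partner A at -0.7 eV at B3LYP-D3(BJ)/def2-SVP. Partner B has the HOMO of partner B at -7.8 eV at B3LYP-D3(BJ)/def2-SVP and the LUMO of partner B at 0.1 eV at B3LYP-D3(BJ)/def2-SVP. The gap from the HOMO of partner A to the LUMO of partner B at B3LYP-D3(BJ)/def2-SVP, 5.5 eV, is smaller than the gap from the HOMO of partner B to the LUMO of partner A at B3LYP-D3(BJ)/def2-SVP, 7.0 eV.

How much charge moves between the partners? Bond orders are Wiberg bond orders in the IAO basis and charges are IAO charges, at B3LYP-D3(BJ)/def2-SVP. Partner A has given up 0.10 e of charge at the transition state, and partner B has taken up 0.10 e of charge at the transition state.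

The energies need their convention. The level is ωB97M-V/def2-TZVP//B3LYP-D3(BJ)/def2-SVP in the gas phase and the energies are given in electronic energy, unless something else is named; a barrier is counted from the complex of the two partners. Distortion and interaction are the parts of the climb. The 22.1 kcal/mol of electronic energy to distort partner A, the 9.6 kcal/mol of electronic energy to distort partner B and the electronic interaction energy of -12.5 kcal/mol between them add up to the barrier of 19.2 kcal/mol in electronic energy above the separated molecules at B3LYP-D3(BJ)/def2-SVP in the gas phase. The electronic distortion energy of partner B at B3LYP-D3(BJ)/def2-SVP in the gas phase, 9.6 kcal/mol, is smaller than that of partner A, 22.1 kcal/mol. The climb itself comes out as a barrier in electronic energy above the complex of the two partners at ωB97M-V/def2-TZVP//B3LYP-D3(BJ)/def2-SVP in the gas phase that comes to 17.1 kcal/mol. The blind forecast of 13.0 kcal/mol for the barrier in electronic energy above the complex of the two partners at ωB97M-V/def2-TZVP//B3LYP-D3(BJ)/def2-SVP in the gas phase lies 4.1 kcal/mol under the calculated value. The step as a whole has a -47.9 kcal/mol reaction energy in electronic energy between the minima at the two ends of the path at ωB97M-V/def2-TZVP//B3LYP-D3(BJ)/def2-SVP in the gas phase.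

Now the geometry of the saddle point. The optimised structure has N1-C5 at 2.03 Å at the transition state. The forecast of 2.20 Å for N1-C5 is 0.17 Å longer than the calculated value. The other forming bond is N8-C7 at 2.31 Å. The forecast of 2.32 Å for N8-C7 is 0.01 Å longer than the calculated value and counts as a hit. For scale, the path ends with N1-C5 at 1.42 Å at the product end of the path and N8-C7 at 1.42 Å.

How far have the bonds come at the saddle point? The forming bonds stand as N1-C5 with a bond order of 0.38 at the transition state and N8-C7 with a bond order of 0.27. The bonds of the partners stand as N1-N9 with a bond order of 1.29, C5-C7 with a bond order of 2.46 and N9-N8 with a bond order of 1.34. In terms of progress, N1-C5 has covered 36% of the way to its product bond order, and N8-C7 has covered 25% of the way to its product bond order. The two forming bonds have made 31% of their change in bond order on average. The blind forecast that the transition state would be early holds: the saddle point is early.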